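Which bonds have to be made and broken in `C[C:9](=N)[CH3:5].O[OH:1]>>[H]/N=[C:9](\C)[O:1]O.[CH4:5]`, and how high is the barrier of this step?

C5-H1 and C9-O1 have to be made, O1-H1 and C5-C9 broken. The steps of one class all share one pattern of changing bonds between the same elements; in this step a carbon-hydrogen bond forms, a carbon-oxygen bond forms, a carbon-carbon bond breaks and a hydrogen-oxygen bond breaks; the members are steps that start from two molecules, taken from a public data set and computed anew. Of a structure only the changing bonds, and which of them have an atom in common, decide on membership; 10 non-hydrogen atoms is the largest member's size.

One reactant, `C[C:9]([CH3:5])=N`, is an imine. Its central carbon C9 carries a double bond to a nitrogen that bears one hydrogen, and it has single bonds to two methyl carbons. One of these methyl carbons is C5, which bears three hydrogens; the other has no label. The second reactant, `O[OH:1]`, is hydrogen peroxide: two oxygens joined by a single bond, each with one hydrogen. O1 is one of these oxygens and H1 is its hydrogen, while the other oxygen and its hydrogen have no label. All four species are drawn without formal charge. The reacting atoms are C5, C9, O1 and H1, and at the saddle point they form a ring of four atoms. The product `[H]/N=[C:9](\C)[O:1]O` is new at C9, which now bears O1 in the place of C5: a hydroperoxy group stands on the imine carbon. The second product, methane, `[CH4:5]`, is C5 with the former H1 as its fourth hydrogen.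

One level throughout, B3LYP-D3(BJ)/def2-SVP, geometries and harmonic frequencies included; 298.15 K, ideal gases at 1 atm each; in this class two molecules meet at the saddle point; each barrier is taken from the separated molecules. Three terms lead from the electronic barrier to the free energy of activation: zero-point energy, thermal enthalpy, and minus the temperature times the entropy, each as a change. In electronic energy the barrier is 69.5 kcal/mol, in free energy 77.5 kcal/mol: this step's correction comes to +8.0 kcal/mol. The entropy term alone comes to +12.0 kcal/mol: at the saddle point two molecules move as one unit, and free motion has turned into vibration. Four in five of 66 counted steps of the class show a correction from +6.5 kcal/mol to +9.8 kcal/mol, median +7.8 kcal/mol; this step's correction lies inside that range. With 7.8 kcal/mol added, the electronic barrier met the barrier in free energy within 2.0 kcal/mol in at least four of five counted steps; the same serves for a further step of the class. The rule's answer for this step is 77.3 kcal/mol, the calculated barrier 77.5 kcal/mol; they part by 0.2 kcal/mol: inside the margin.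

How often such an estimate holds was counted on some computed cases of the class; for further cases it may hold less often.

With the geometries unchanged, a better level, ωB97M-V/def2-TZVP, gives this step an electronic barrier of 77.7 kcal/mol.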